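Begin with what the forecaster could see: the structures of the step, the bonds that change, the level and the medium. It could see no number of the calculation.

What is drawn? The step is `COC[n:2]1[n:1][n:4][c:9](C(=O)OC)[n:3]1>>COC[N-:2][N+:3]#[C:9]C(=O)OC.[N:1]#[N:4]`.

The reactant holds a five-membered ring of four nitrogen atoms and one carbon atom. Around the ring the atoms run N2, N1, N4, C9, N3. The methoxymethyl group stands on N2 and the ester group on C9. Two ring bonds break, C9-N4 and N2-N1. N1 and N4 leave as dinitrogen, while N2, N3 and C9 stay joined in the open chain of the product. The step drawn here, read from left to right, is a loss of dinitrogen from a 2,5-disubstituted tetrazole to a nitrile imine.

How high should the climb be? The forecaster reasoned that the ring would be sacrificed to make a very stable dinitrogen and a high-energy dipole. The ester group on C9 should spread the charge of the new dipole, and that should pull the barrier down.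

How far should the two bonds stretch at the transition state? The forecaster expected both to stay short of severed, since the departing dinitrogen unit would already be strongly bound within itself. It expected C9-N4 to stretch slightly more than N2-N1, since the carbon end would be more polarizable and the ester would help there.

Where on the path should the transition state stand? The forecaster thought the product dipole would be much less stable than the ring. It reasoned that such a fragmentation should shift the transition state toward the products. It concluded that the transition state would be central.

Now for the energy. Energies are given in electronic energy at ωB97M-V/def2-TZVP//B3LYP-D3(BJ)/def2-SVP in the gas phase, unless something else is named, and a barrier is counted from the minimum at the reactant end of the path. The calculation gives the tetrazole a barrier in electronic energy above the minimum at the reactant end of the path at ωB97M-V/def2-TZVP//B3LYP-D3(BJ)/def2-SVP in the gas phase that comes to 47.4 kcal/mol. The blind forecast of 34.0 kcal/mol for the barrier in electronic energy above the minimum at the reactant end of the path at ωB97M-V/def2-TZVP//B3LYP-D3(BJ)/def2-SVP in the gas phase lies 13.4 kcal/mol under the calculated value.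

What happens to the two ring bonds in space? The optimised reactant has C9-N4 measuring 1.36 Å at the reactant end of the path and N2-N1 measuring 1.34 Å. At the saddle point the carbon-nitrogen bond appears as C9-N4 measuring 1.80 Å at the transition state. The forecast of 2.05 Å for C9-N4 is 0.25 Å longer than the calculated value. The nitrogen-nitrogen bond at that same point appears as N2-N1 measuring 2.29 Å. The forecast of 1.95 Å for N2-N1 is 0.34 Å shorter than the calculated value.

What kind of motion crosses the saddle point? The computed structure carries a single imaginary frequency of 418i cm-1. Of the stretching of the two breaking bonds in the imaginary mode, C9-N4 makes up 90%.

Does the path stop anywhere between reactant and products? The path runs in two stages through a single transition state, with no minimum between them.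

How far have the bonds come at the saddle point? Here by bond order is meant the Wiberg bond order in the IAO basis, by charge the IAO charge, at B3LYP-D3(BJ)/def2-SVP. The computed structure has C9-N4 with a bond order of 0.49 at the transition state and N2-N1 with a bond order of 0.25. The atoms that stay paired show N1-N4 with a bond order of 2.60 and C9-N3 with a bond order of 1.82. C9-N4 has covered 63% of the way to its product bond order, and N2-N1 has covered 81% of the way to its product bond order. Along the path C9-N4 lags behind N2-N1. The two breaking bonds have made 72% of their change in bond order on average at the transition state.

The blind forecast that the transition state would be central does not hold: the transition state is late.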